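Notes to self on a pair of double hydrogen transfers. Read the drawings before anything else. In the methyl member, `C[C:3](C)=[CH2:7].C[CH2:5][CH2:9]N>>C/[CH:5]=[CH:9]\N.C[CH:3](C)[CH3:7]`, the alkene `[CH2:7]=[C:3](C)C` has two methyl groups on C3, and C7 is a plain methylene carbon. In the hydrogen member, `C[CH:3]=[CH2:7].C[CH2:5][CH2:9]N>>C/[CH:5]=[CH:9]\N.C[CH2:3][CH3:7]`, the alkene is `[CH2:7]=[CH:3]C`, and C3 has one methyl group and one hydrogen. The amine `C[CH2:5][CH2:9]N` is common to both: C9 bears the amino group and H9, its neighbour C5 bears a methyl group and H5. The list of bonds is also common to both. C3-H9 forms and C7-H5 forms; H9-C9 breaks and H5-C5 breaks. C9-C5 rises to a double bond, and C3-C7 drops to a single bond. The reacting atoms make a ring of six at the saddle point. The varied group sits directly on C3, an atom that gains a bond.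

What would one expect from the structures alone? The forecaster reasoned that alkyl groups stabilise a double bond, and it reasoned that this help would be lost on saturation. It thought the extra methyl group on C3 would get in the way of the amine fragment as C9 comes close. The forecaster argued that the amino group on C9 would make H9 somewhat hydridic, so that a more substituted C3 should accept it less readily. The forecaster judged that neither effect would count for much with one added methyl group.

Now the energies, with the convention up front: barriers are counted from the separate reactants, each as the data set optimised it on its own; unless something else is named they are given in electronic energy, in the gas phase, at B3LYP-D3/TZVP. The energies are the RGD1 data set's own, at B3LYP-D3/TZVP; the set assigned each saddle point to its reaction with a trained classifier and reports no path followed from any of them at a DFT level; bond orders and charges are ours, at B3LYP-D3(BJ)/def2-SVP on the data set's geometries. On which member comes out below: the blind forecast that the hydrogen member would have the lower barrier holds: the barrier in electronic energy at B3LYP-D3/TZVP in the gas phase (above the separate reactants, each as the data set optimised it on its own) for the hydrogen member, 46.6 kcal/mol, is lower than that for the methyl member, 48.3 kcal/mol. Side by side, the barrier in electronic energy at B3LYP-D3/TZVP in the gas phase (above the separate reactants, each as the data set optimised it on its own) of the methyl member lies 1.7 kcal/mol above that of the hydrogen member. On the size of that gap: the blind forecast of 2.5 kcal/mol for the gap by which the hydrogen member would lie below the other, both barriers taken in electronic energy at B3LYP-D3/TZVP in the gas phase (above the separate reactants, each as the data set optimised it on its own), came out 0.8 kcal/mol too large, which counts as a hit.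

Next the two saddle points, taken from C3 outward. For what follows, by bond order is meant the Wiberg bond order in the IAO basis, by charge the IAO charge, at B3LYP-D3(BJ)/def2-SVP on the data set's geometries. The group stands on C3. The bond to ask about there is C3-H9, set against its partner at C7: C7-H5 at the transition state of the methyl member, 1.49 Å, is longer than C3-H9, 1.31 Å, and C7-H5 at the transition state of the hydrogen member, 1.51 Å, is longer than C3-H9, 1.30 Å. Then the two breaking bonds on the amine side: H5-C5 at the transition state of the methyl member, 1.30 Å, is shorter than H9-C9, 1.44 Å, and H5-C5 at the transition state of the hydrogen member, 1.29 Å, is shorter than H9-C9, 1.45 Å. For the hydrogen member the calculation also says that at the transition state of the hydrogen member, H5-C5 is less advanced than C3-H9. On position, the transition state is central in both members. Across the pair, the two members are about the same in the C3-H9 distance, the C7-H5 distance, the H9-C9 distance, the H5-C5 distance, the charge on H9, the charge on C9, the charge on C5, the charge on H5 and the charge on C7, all at the transition state. What does differ sits on the substituted carbon itself: the charge on C3 at the transition state of the hydrogen member, -0.18 e, is more negative than that at the transition state of the methyl member, -0.03 e. Last, the product side of each step: the reaction energy in electronic energy at B3LYP-D3/TZVP in the gas phase (between the molecules of the two sides, each as the data set optimised it on its own) for the hydrogen member, -7.0 kcal/mol, is lower than that for the methyl member, -4.9 kcal/mol.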